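I start at the reactant end of the path, with the anion `C=C(CO[CH-]c1ccccc1)OC` and every bond as drawn. With labels it is `CO[C:9](=[CH2:7])[CH2:8][O:3][CH-:4][c:2]1ccccc1`. I read it atom by atom. C4 carries the negative charge. C4 has one hydrogen and is bonded to C2, the ring carbon of a phenyl group. C4 is also bonded to O3. O3 is an ether oxygen, and its other neighbour is C8, a methylene carbon. C8 is bonded to C9. C9 carries a methoxy group and a double bond to C7, a methylene end. That is the whole molecule.

Now I go to the other end. The product is `C=C(C[C@H]([O-])c1ccccc1)OC`, labelled `CO[C:9]([CH2:7][C@H:4]([O-:3])[c:2]1ccccc1)=[CH2:8]`. Here the negative charge sits on O3. O3 has C4 as its one neighbour. C4 holds O3, C2, a hydrogen and C7. C7 is a methylene carbon between C4 and C9. C8 is now the methylene end of the double bond at C9. The methoxy group stays on C9 in both drawings, and the phenyl group stays on C4.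

I set the two drawings side by side and write down the changes. C7-C4 forms. C8-O3 breaks. C9-C8 rises to a double bond. C7-C9 drops to a single bond. One bond forms and one bond breaks, and the double bond moves from one side of C9 to the other. I am sure of that bookkeeping, and I move on.

Three things are open. How high is the barrier? Where on the path does the transition state lie? Do the new carbon-carbon bond and the breaking carbon-oxygen bond change together or one after the other?

I fix my terms for the numbers. Unless something else is named, an energy here is an electronic energy at B3LYP-D3(BJ)/def2-SVP in the gas phase, and a barrier is counted from the minimum at the reactant end of the path. The charges are IAO charges and the bond orders are of Wiberg's kind, in the IAO basis.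

I take the height now. The calculation finds a barrier in electronic energy above the minimum at the reactant end of the path at B3LYP-D3(BJ)/def2-SVP in the gas phase that comes to 4.9 kcal/mol. Next to it I put a barrier in electronic energy above the minimum at the reactant end of the path at ωB97M-V/def2-TZVP//B3LYP-D3(BJ)/def2-SVP in the gas phase that comes to 11.3 kcal/mol.

Now the place of the saddle point. The transition state lies at 10% of the stretch of the path in which the bonds change. Judged by how far the bond changes have come, the transition state is early.

I walk on toward the product end. I watch two pairs of atoms: C7 and C4, which end up bonded, and C8 and O3, which end up apart. I stop at the middle of the stretch. At 50% of the stretch of the path in which the bonds change the electronic energy at B3LYP-D3(BJ)/def2-SVP in the gas phase is 8.2 kcal/mol below the minimum at the reactant end of the path, with C7-C4 at 2.77 Å (bond order 0.18), C8-O3 at 2.73 Å (0.10).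

I go on to the end of the stretch and look at the same two pairs. At 100% of that stretch the energy is -18.1 kcal/mol, with C7-C4 at 1.68 Å (bond order 0.80), C8-O3 at 3.20 Å (0.01).

What shape does the path have between its two ends? The path runs in two stages through a single transition state, with no minimum between them.

One question is left: in what order do the two bonds change? Along the path C7-C4 lags behind C8-O3.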